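The bonds to be made and broken can be read from the labels of `CC/[CH:2]=[N+:6](/C)[O-:3].CO[CH:8]=[CH2:5]>>CC[C@H:2]1[N:6](C)[O:3][CH2:5][C@H:8]1OC`. Two new bonds form: C2-C8 joins the ethyl-bearing carbon to the methoxy-bearing carbon, and O3-C5 joins the formally negative oxygen to the methylene end. No bond is drawn as breaking outright: C2-N6 drops to a single bond, and C8-C5 drops to a single bond. As drawn, from left to right, this step is a 1,3-dipolar cycloaddition of a nitrone to an alkene. N6 carries a methyl group and a formal positive charge, O3 a formal negative charge, and C8 a methoxy group. In the product these formal charges are gone, and C2, N6, O3, C5 and C8 make up a five-membered ring, with the ethyl group on C2 and the methoxy group on the neighbouring C8. In that ring O3 stands between N6 and C5, and C2 between N6 and C8.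

The saddle point between the two sides has the reacting atoms in a ring of five atoms, and its shape is exo. That saddle point and the minima on both sides were optimised at B3LYP-D3(BJ)/def2-SVP; every other level here is a single point on those structures. Two questions stay open. How far does the barrier differ from level to level, and in which direction at each one? What does the reaction energy come to at each level? Unless something else is named, barriers are counted from the separated molecules and given in electronic energy, in the gas phase, at B3LYP-D3(BJ)/def2-SVP.

The first comparison stays within one functional and changes the basis set. From B3LYP-D3(BJ)/def2-SVP to B3LYP-D3(BJ)/def2-TZVP//B3LYP-D3(BJ)/def2-SVP the barrier, counted from the separated molecules, rises by 5.7 kcal/mol; both barriers are in electronic energy in the gas phase. The next two levels share a second functional and differ from each other in basis set. Taking this pair in turn, from B3LYP-D3(BJ)/def2-SVP to M06-2X/6-311+G(d,p)//B3LYP-D3(BJ)/def2-SVP the barrier, counted from the separated molecules, rises by 4.6 kcal/mol; both barriers are in electronic energy in the gas phase. For its partner, from B3LYP-D3(BJ)/def2-SVP to M06-2X/6-31G(d)//B3LYP-D3(BJ)/def2-SVP the barrier, counted from the separated molecules, moves by 0.9 kcal/mol: the two values count as about the same; both barriers are in electronic energy in the gas phase. The remaining level brings a third functional on the basis set of the optimisation. Here, from B3LYP-D3(BJ)/def2-SVP to PBE0-D3(BJ)/def2-SVP//B3LYP-D3(BJ)/def2-SVP the barrier, counted from the separated molecules, falls by 1.1 kcal/mol; both barriers are in electronic energy in the gas phase.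

The same order of levels serves for the barriers themselves. Keeping the structures of the saddle point and of the minima on both sides as B3LYP-D3(BJ)/def2-SVP gave them, the barrier in electronic energy above the separated molecules in the gas phase is 17.5 kcal/mol at B3LYP-D3(BJ)/def2-SVP, 23.2 kcal/mol at B3LYP-D3(BJ)/def2-TZVP, 22.1 kcal/mol at M06-2X/6-311+G(d,p), 18.4 kcal/mol at M06-2X/6-31G(d) and 16.4 kcal/mol at PBE0-D3(BJ)/def2-SVP.

How much energy separates the two sides of the reaction at each level? The calculation arrives at a reaction energy of -22.5 kcal/mol in electronic energy between the separate, relaxed molecules of the two sides at B3LYP-D3(BJ)/def2-SVP in the gas phase. The first single point gives a reaction energy of -15.1 kcal/mol in electronic energy between the separate, relaxed molecules of the two sides at B3LYP-D3(BJ)/def2-TZVP//B3LYP-D3(BJ)/def2-SVP in the gas phase. Next stands a reaction energy of -26.9 kcal/mol in electronic energy between the separate, relaxed molecules of the two sides at M06-2X/6-311+G(d,p)//B3LYP-D3(BJ)/def2-SVP in the gas phase. Its partner gives a reaction energy of -33.3 kcal/mol in electronic energy between the separate, relaxed molecules of the two sides at M06-2X/6-31G(d)//B3LYP-D3(BJ)/def2-SVP in the gas phase. The sequence ends with a reaction energy of -29.2 kcal/mol in electronic energy between the separate, relaxed molecules of the two sides at PBE0-D3(BJ)/def2-SVP//B3LYP-D3(BJ)/def2-SVP in the gas phase.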